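In `Fc1cccc([N+:6]([CH-:9][CH:5]=[CH2:3])=[CH2:7])c1>>Fc1cccc([N:6]2[CH:9]=[CH:5][CH2:3][CH2:7]2)c1` the one bond that has to be made is C7-C3, and none has to be broken outright. As drawn, from left to right, this step is a 1,5-electrocyclisation of a C-vinyl azomethine ylide.

The left side is a single open-chain molecule, neutral overall, with two formal charges: plus on N6 and minus on C9. C7 is a methylene end, double-bonded to N6. C3 is the methylene end of the vinyl group on C9, and C5 is the inner carbon of that vinyl group. The right side is also a single neutral molecule, with a five-membered ring made up of N6, C9, C5, C3 and C7, closed by the new bond between the two methylene carbons. Nitrogen is the one heteroatom of that ring. The double bonds of the left side are rewritten: N6-C7 drops to a single bond, C5-C3 drops to a single bond, and C9-C5 rises to a double bond, which is the one carbon-carbon double bond of the new ring. The formal charges at N6 and C9 are absent on the right. Of the reacting atoms, N6 alone carries a group other than hydrogen: a benzene ring with a fluorine meta to the nitrogen. C9 and C5 bear one hydrogen each, while C7 and C3 bear two each.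

The level is B3LYP-D3(BJ)/def2-SVP in the gas phase, for geometries and harmonic frequencies too; the class is one in which one molecule becomes another; both reaction energies are taken between the reactant and the product, each at its lowest located minimum, the reactant side's energy being taken off the product side's. The correction of this step is +2.5 kcal/mol: its reaction energy is -44.0 kcal/mol in electronic energy and -41.5 kcal/mol with zero-point energy. The correction is a change in zero-point energy, the energy that every vibration keeps even at absolute zero: as many molecules leave as entered, and what changes is how stiff the vibrations are. For the 14,077 computed steps of whatever class in which one molecule becomes another, the largest with 26 non-hydrogen atoms, the median of the corrections is 0.0 kcal/mol and four in five fall between -0.9 kcal/mol and +1.8 kcal/mol; a step of an unknown class can go by its electronic reaction energy alone, give or take 1.8 kcal/mol. In this class by itself 124 steps are counted: a median correction of +2.1 kcal/mol, with four in five from +1.8 kcal/mol to +2.5 kcal/mol; the step told here stands at the upper end of that range. For a further step of the class: add 2.1 kcal/mol to its electronic reaction energy to obtain the one with zero-point energy; margin 0.4 kcal/mol, that range's farthest reach from its median; the margins told here describe the correction's spread, not the reaction energy's accuracy. On this step the coarser rule adds nothing: -44.0 kcal/mol against -41.5 kcal/mol computed, 2.5 kcal/mol apart, outside the coarser rule's margin of 1.8 kcal/mol. The class's rule on this step: -44.0 kcal/mol plus 2.1 kcal/mol gives -41.9 kcal/mol, 0.4 kcal/mol from the computed -41.5 kcal/mol, inside the class's margin of 0.4 kcal/mol; here the class's rule comes nearer.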